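`C[c:10]1[n:4][n:3][cH:8][n:5][n:1]1.Cl[C:7]#[CH:6]`

The single change sits on C7: in the chloro member the alkyne carbon C7 carries a chlorine atom, in the hydrogen member a hydrogen atom. Everything else is shared. The chloro reaction runs `C[c:10]1[n:4][n:3][cH:8][n:5][n:1]1.Cl[C:7]#[CH:6]>>C[C@:10]12[N:4]=[N:3][C@H:8]([N:5]=[N:1]1)[CH:6]=[C:7]2Cl`, and the hydrogen reaction runs `C[c:10]1[n:4][n:3][cH:8][n:5][n:1]1.[CH:7]#[CH:6]>>C[C@@:10]12[N:4]=[N:3][C@@H:8]([N:5]=[N:1]1)[CH:6]=[CH:7]2`. The ring partner `C[c:10]1[n:4][n:3][cH:8][n:5][n:1]1` is the same in both, with a methyl group on C10 and a hydrogen atom on C8. Two bonds form, C10-C7 and C8-C6, and the alkyne becomes a two-carbon bridge across the ring. The varied group stands directly on an atom that gains a bond, and C6, its neighbour, gains the other one.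

Two questions are open. How high is the barrier with chlorine on C7, set beside the one with hydrogen there? And at the transition state, what has happened to each of the two new bonds?

The barrier comes first. What follows is electronic energy at ωB97M-V/def2-TZVP on geometries from B3LYP-D3(BJ)/def2-SVP in the gas phase, with each barrier counted from the separated molecules, wherever nothing else is named. In the calculation, going from the hydrogen member to the chloro member raises the barrier in electronic energy above the separated molecules at ωB97M-V/def2-TZVP//B3LYP-D3(BJ)/def2-SVP in the gas phase by 2.5 kcal/mol, from 17.9 kcal/mol to 20.4 kcal/mol. For the same two reactions, the barrier in electronic energy above the separated molecules at B3LYP-D3(BJ)/def2-SVP in the gas phase for the chloro member, 15.7 kcal/mol, is higher than that for the hydrogen member, 14.2 kcal/mol.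

Now the transition states, bond by bond. The chlorine stands on C7, and the bond to ask about next is C10-C7, between that carbon and the methyl-bearing ring carbon. How long is it in each member? C10-C7 at the transition state of the chloro member, 2.36 Å, is longer than that bond at the transition state of the hydrogen member, 2.20 Å. How far has it come? By bond order is meant the Wiberg bond order in the IAO basis, at B3LYP-D3(BJ)/def2-SVP. On that measure, the share of its change in bond order that C10-C7 has made at the transition state of the chloro member, 24%, is smaller than that at the transition state of the hydrogen member, 30%.

The other new bond starts from C6, the neighbour of C7, which carries hydrogen in both members, and reaches C8. The same two questions go to C8-C6. In length, C8-C6 at the transition state of the hydrogen member, 2.16 Å, is longer than that bond at the transition state of the chloro member, 2.10 Å. In bond order, the share of its change in bond order that C8-C6 has made at the transition state of the hydrogen member, 31%, and that at the transition state of the chloro member, 34%, are about the same.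

What remains is how the two new bonds stand against each other inside each transition state. With chlorine on C7, C8-C6 at the transition state of the chloro member, 2.10 Å, is shorter than C10-C7, 2.36 Å. With hydrogen on C7, C10-C7 at the transition state of the hydrogen member, 2.20 Å, is longer than C8-C6, 2.16 Å, and C8-C6 and C10-C7 are about equally far along at the transition state of the hydrogen member. As for position on the path, the transition state is early in both members.

Where does each step end? Each drawn product contains two nitrogen-nitrogen double bonds, N4-N3 and N1-N5, and each of them bridges C10 and C8. The calculation finds that the reaction energy in electronic energy between the separate, relaxed molecules of the two sides at ωB97M-V/def2-TZVP//B3LYP-D3(BJ)/def2-SVP in the gas phase for the hydrogen member, -40.6 kcal/mol, is higher than that for the chloro member, -45.1 kcal/mol.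

Does the C10-C7 distance at the transition state go along with the barrier in this pair?

In this pair the lower barrier in electronic energy above the separated molecules at ωB97M-V/def2-TZVP//B3LYP-D3(BJ)/def2-SVP in the gas phase goes with the shorter C10-C7 distance at the transition state.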